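At the reactant end of the path stand two partners, the ketene `CO[C:6](C)=[C:2]=O` and the aldehyde `FC(F)C[CH:4]=[O:1]`. In the ketene, C6 carries a methoxy group and a methyl group and is doubly bonded to C2, and C2 is in turn doubly bonded to an oxygen atom. In the aldehyde, C4 carries one hydrogen atom and a side chain, a methylene group joined to a difluoromethyl group, and is doubly bonded to O1. The product `CO[C@@:6]1(C)[C:2](=O)[O:1][C@H:4]1CC(F)F` contains a four-membered ring with one oxygen atom in it. Its ring runs from C6 to C2, on to O1, on to C4 and back to C6. C6 keeps its methoxy and methyl groups, C4 keeps its hydrogen atom and side chain, and C2 keeps its oxygen atom as a carbonyl oxygen attached to the ring.

Setting the drawings of the two ends side by side gives four bonds that change. C6-C4 forms, and C2-O1 forms. C6-C2 drops to a single bond, and so does C4-O1. Three questions are open. How high is the barrier? Where along the path does the transition state lie? And do the two new bonds change together or one after the other?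

The changes are followed through lengths and bond orders; the bond orders are of Wiberg's kind, in the IAO basis. For the energies, what follows is electronic energy at B3LYP-D3(BJ)/def2-SVP in the gas phase wherever nothing else is named, with each barrier counted from the complex of the two partners.

Four atoms carry the reaction: C6 facing C4, and C2 facing O1. On the climb, the calculation has a point where the two pairs can be inspected: at 25% of the stretch of the path in which the bonds change the electronic energy at B3LYP-D3(BJ)/def2-SVP in the gas phase is 19.9 kcal/mol above the complex of the two partners, with C6-C4 at 2.62 Å (bond order 0.16), C2-O1 at 1.72 Å (0.46).

The next place to look is the top of the climb. The path's summit defines a barrier in electronic energy above the complex of the two partners at B3LYP-D3(BJ)/def2-SVP in the gas phase that comes to 20.5 kcal/mol. Beside it stands a barrier in electronic energy above the complex of the two partners at ωB97M-V/def2-TZVP//B3LYP-D3(BJ)/def2-SVP in the gas phase that comes to 24.8 kcal/mol. Where does this summit lie? The transition state lies at 31% of the stretch of the path in which the bonds change. Judged by how far the bond changes have come, the transition state is central. Which of the new bonds has come further at that place? At the transition state, C2-O1 is further along than C6-C4.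

Past the summit, the same two pairs of atoms are the ones to inspect. On the descent, at 50% of the stretch of the path in which the bonds change the electronic energy at B3LYP-D3(BJ)/def2-SVP in the gas phase is 18.8 kcal/mol above the complex of the two partners, with C6-C4 at 2.35 Å (bond order 0.44), C2-O1 at 1.46 Å (0.80).

The product end holds the closed ring, with C6-C2 and C4-O1 as single bonds. The remaining question concerns the sequence of the two new bonds. Along the path the bonds change in one stage. Along the path C2-O1 changes before C6-C4. C2-O1 reaches half of its change at 28% of the stretch of the path in which the bonds change, and C6-C4 reaches half of its change at 53% of that stretch.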